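`N#C/[CH:4]=[CH:7]/[CH:1]=[CH2:3].C1CC1[CH:8]=[O:2]>>N#C[C@H:4]1[CH:7]=[CH:1][CH2:3][C@H:8](C2CC2)[O:2]1`

`N#C/[CH:4]=[CH:7]/[CH:1]=[CH2:3].CC(C)[CH:8]=[O:2]>>CC(C)[C@@H:8]1[CH2:3][CH:1]=[CH:7][C@@H:4](C#N)[O:2]1`

The pair shown is made of two reactions of a single class: from left to right as drawn, a hetero-Diels-Alder reaction of a diene with a heterodienophile each time.

Both reactions have the same diene on the left-hand side, a chain of four carbons in the sequence C3, C1, C7, C4, with double bonds C3-C1 and C7-C4 and a cyano group on C4. Beside it stands an aldehyde whose carbonyl carbon is C8 and whose oxygen is O2. The right-hand side of each reaction is a single molecule with a ring of six atoms in the sequence O2, C4, C7, C1, C3, C8. Two bonds form in both members: C3-C8, between the methylene end of the diene and the carbonyl carbon, and C4-O2, between the oxygen and the carbon bearing the cyano group. C3-C1, C7-C4 and C8-O2 each drop to a single bond, and C1-C7 rises to a double bond. No two atoms bonded on the left-hand side are parted on the right-hand side. The one group changed is the substituent on C8: cyclopropyl in the cyclopropyl member, isopropyl in the isopropyl member. On both sides it sits directly on C8, an atom whose bonds change. On the left-hand side C8 is the carbonyl carbon; on the right-hand side it is a ring atom between C3 and O2.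

At neither level is a structure relaxed again: reactants and products stand as optimised at B3LYP-D3(BJ)/def2-SVP; gas phase and electronic energy are common to the four reaction energies; a difference of 1.0 kcal/mol or less is too close to call; above that, the lower reaction energy is the more negative or less positive one; both reaction energies are defined alike: the difference between the separate, relaxed molecules of the two sides, with the left-hand side subtracted. Taken at B3LYP-D3(BJ)/def2-SVP, the reaction energy is -17.6 kcal/mol in the cyclopropyl member's case and -20.3 kcal/mol in the isopropyl member's; the two differ by 2.7 kcal/mol, with the isopropyl member the lower. At B3LYP-D3(BJ)/def2-TZVP the cyclopropyl member shows a reaction energy of -10.5 kcal/mol, the isopropyl member one of -13.6 kcal/mol; the isopropyl member's reaction energy is the lower of the two, by 3.1 kcal/mol. Subtracting the cyclopropyl member's reaction energy from the isopropyl member's gives the energy of a formal exchange: the isopropyl member's reaction forwards, the cyclopropyl member's backwards. The shifts from B3LYP-D3(BJ)/def2-SVP to B3LYP-D3(BJ)/def2-TZVP are +7.1 kcal/mol (the cyclopropyl member) and +6.7 kcal/mol (the isopropyl member); with its sign, the difference is -2.7 kcal/mol before and -3.1 kcal/mol after the change, 0.4 kcal/mol apart. For this class the count runs over 527 pairs, which draw on 530 reactions: by size, reaction energies shift by 6.7 kcal/mol in the median and differences change by 0.4 kcal/mol; eight in ten differences change by no more than 1.0 kcal/mol; a lower member can be named at B3LYP-D3(BJ)/def2-SVP in 381 pairs: at B3LYP-D3(BJ)/def2-TZVP the same member is lower in 360, the other in 2, and the call is too close in 19; this pair is part of that count. On a further pair from this class, take the difference at B3LYP-D3(BJ)/def2-TZVP to be its value at B3LYP-D3(BJ)/def2-SVP: within 1.0 kcal/mol of that value eight times out of ten; of the 381 ranked pairs the ranking survives in 360; for a single reaction energy the median shift is 6.7 kcal/mol, two times the difference's 0.4 kcal/mol or more; the counts compare one setting with the other and give no verdict on either level. For this pair the rule is off by 0.4 kcal/mol, a miss within the 1.0 kcal/mol that covers eight pairs in ten; the isopropyl member stays the lower member, at B3LYP-D3(BJ)/def2-SVP and at B3LYP-D3(BJ)/def2-TZVP.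

How often such an estimate holds was counted on some computed cases of the class; for further cases it may hold less often.

On the same geometries the more reliable ωB97M-V/def2-TZVP gives reaction energies of -20.5 kcal/mol for the cyclopropyl member and -23.4 kcal/mol for the isopropyl member.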